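`N#CC[N:7]=[N+:4]=[N-:8].Brc1ccc([C:2]#[CH:1])cc1`

The ring in which the bonds change has five atoms: N7, N4 and N8 of the azide, and C2 and C1 of the alkyne. The two partners are `N#CCN=[N+]=[N-]` and `C#Cc1ccc(Br)cc1`, and the step as drawn is `N#CC[N:7]=[N+:4]=[N-:8].Brc1ccc([C:2]#[CH:1])cc1>>N#CC[n:7]1[n:4][n:8][cH:1][c:2]1-c1ccc(Br)cc1`. The step drawn here, read from left to right, is a 1,3-dipolar cycloaddition of an azide to an alkyne.

In the azide, N7 carries the methylene group that bears the cyano group, N4 is the central nitrogen with a formal positive charge, and N8 is the terminal nitrogen with a formal negative charge. In the alkyne, C1 is the terminal carbon and carries the hydrogen, while C2 carries the bromophenyl ring. Two bonds form, N7-C2 and N8-C1, and they join the two ends of the azide chain to the two alkyne carbons. On the right of the drawing, C2 stands next to N7, with the bromophenyl ring and the methylene group on neighbouring ring atoms, and C1 stands next to N8. On the left N7-N4 and N4-N8 are drawn double and C2-C1 triple; on the right each of them is a bond of the ring.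

The drawing gives the two ends of the step; heights and distances along the path come from the calculation. For what follows, unless the sentence names something else, read every energy as electronic energy at B3LYP-D3(BJ)/def2-SVP in the gas phase and every barrier as measured from the complex of the two partners. Likewise, by bond order is meant the Wiberg bond order in the IAO basis.

The atoms to watch along the way are the two pairs that must join, N7 with C2 and N8 with C1: at 3% of the stretch of the path in which the bonds change, the electronic energy at B3LYP-D3(BJ)/def2-SVP in the gas phase is 13.3 kcal/mol above the complex of the two partners, with N7-C2 at 2.49 Å (bond order 0.07), N8-C1 at 2.43 Å (0.09).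

How high does the path climb? The climb comes out as a barrier of 19.3 kcal/mol in electronic energy above the complex of the two partners at B3LYP-D3(BJ)/def2-SVP in the gas phase, next to a barrier of 23.6 kcal/mol in electronic energy above the complex of the two partners at ωB97M-V/def2-TZVP//B3LYP-D3(BJ)/def2-SVP in the gas phase.

Where does the transition state lie? The transition state comes at 28% of the stretch of the path in which the bonds change.

What distances and bond orders do N7-C2 and N8-C1 show there? At 28% of the stretch of the path in which the bonds change, the electronic energy at B3LYP-D3(BJ)/def2-SVP in the gas phase is 19.3 kcal/mol above the complex of the two partners, with N7-C2 at 2.27 Å (bond order 0.23), N8-C1 at 2.11 Å (0.34).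

How far have the bond changes come at that point? Judged by how far the bond changes have come at the transition state, 22% on average (under 40% early, over 60% late), the transition state is early; the per cent of the stretch says where it lies on the way, which is another measure. The path runs in one stage.

The same two bonds, N7-C2 and N8-C1, are then read again: at 100% of the stretch of the path in which the bonds change, the electronic energy at B3LYP-D3(BJ)/def2-SVP in the gas phase is 53.8 kcal/mol below the complex of the two partners, with N7-C2 at 1.44 Å (bond order 1.15), N8-C1 at 1.38 Å (1.29). At 100% of that stretch the path is not yet at its end: the energy there lies 12.1 kcal/mol above the minimum at the product end of the path. The calculation gives a -65.9 kcal/mol reaction energy in electronic energy between the minima at the two ends of the path at B3LYP-D3(BJ)/def2-SVP in the gas phase.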